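Which bonds are new and which are gone when the two molecules of `N#CC[N:5]=[N+:8]=[N-:3].CC(=O)N[C:4](C)=[CH2:6]>>CC(=O)N[C@@:4]1(C)[N:5](CC#N)[N:8]=[N:3][CH2:6]1` combine? On the left, the azide `N#CC[N:5]=[N+:8]=[N-:3]` carries a cyanomethyl group on N5, the nitrogen at its substituted end; N8, in the middle of the chain, has a formal positive charge, and the terminal N3 has a formal negative one. The alkene `CC(=O)N[C:4](C)=[CH2:6]` has a methyl group and the nitrogen of an acetyl amide on C4, while C6 is a methylene end. As drawn, from left to right, this step is a 1,3-dipolar cycloaddition of an azide to an alkene. The right side is one molecule, `CC(=O)N[C@@:4]1(C)[N:5](CC#N)[N:8]=[N:3][CH2:6]1`, with a ring of five atoms. Two bonds are new on this side: N5-C4 joins the substituted azide nitrogen to the substituted alkene carbon, and N3-C6 joins the terminal azide nitrogen to the methylene end. C4-C6 drops to a single bond, and N5-N8 drops to a single bond. The formal charges on N8 and N3 are gone. C4 is drawn with a defined configuration, and its four neighbours are the amide nitrogen, the methyl carbon, N5 and C6. Each reaction energy is taken between the separate, relaxed molecules of the two sides; one set of geometries, optimised at B3LYP-D3(BJ)/def2-SVP, serves both levels; electronic energies in the gas phase are used throughout. From B3LYP-D3(BJ)/def2-SVP to ωB97M-V/def2-TZVP this step's reaction energy goes from -32.0 kcal/mol to -35.6 kcal/mol; the shift is -3.6 kcal/mol. Among the 636 steps counted for this class, the median shift is -2.8 kcal/mol and eight of ten fall between -3.9 kcal/mol and -1.6 kcal/mol; this step, one of those counted, lies inside that span. For a further step in this class, the reaction energy at ωB97M-V/def2-TZVP is estimated as the one at B3LYP-D3(BJ)/def2-SVP less 2.8 kcal/mol, usually to within 1.2 kcal/mol, as far as that span reaches from the median; what the margin covers is the shift's spread among the counted steps, not the error of either level. Applied to this step, the rule turns -32.0 kcal/mol into -34.8 kcal/mol (less 2.8 kcal/mol), against -35.6 kcal/mol at ωB97M-V/def2-TZVP, 0.8 kcal/mol away, inside the margin.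

How often such an estimate holds was counted on some computed cases of the class; for further cases it may hold less often.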